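`c1ccc([C:2]2=[N:5][C@H:3](C3CC3)[CH2:7]2)cc1`

Swap the cyclopropyl group on C3 for an ethyl group: what, if anything, changes at the saddle point of this ring opening?

The structures come first. The cyclopropyl member starts from `c1ccc([C:2]2=[N:5][C@H:3](C3CC3)[CH2:7]2)cc1` and the ethyl member from `CC[C@@H:3]1[CH2:7][C:2](c2ccccc2)=[N:5]1`. Each is a ring of four atoms that carries a phenyl group. The ring runs C2, N5, C3, C7, with the phenyl group on C2 and a double bond between C2 and N5. The step itself is `c1ccc([C:2]2=[N:5][C@H:3](C3CC3)[CH2:7]2)cc1>>c1ccc([C:2](/[N:5]=[CH:3]\C2CC2)=[CH2:7])cc1`, and the ethyl member opens in the same way to `[CH2:7]=[C:2](/[N:5]=[CH:3]\CC)c1ccccc1`. C7-C3 breaks, C7-C2 rises to a double bond, N5-C3 rises to a double bond, and C2-N5 drops to a single bond.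

The varied group stands on C3, an atom that loses a bond in this step, and nothing else differs between the two members. A careful reader needs three things settled. Does the group alter the barrier? Does it alter how far C7-C3 has gone at the transition state? Does it alter the charges at the two ends of that bond?

The barrier needs a stated convention: what follows is electronic energy at ωB97M-V/def2-TZVP on geometries from B3LYP-D3(BJ)/def2-SVP in the gas phase wherever nothing else is named, with each barrier counted from the reactant at its lowest located minimum. With that in place, going from the cyclopropyl member to the ethyl member raises the barrier in electronic energy above the reactant at its lowest located minimum at ωB97M-V/def2-TZVP//B3LYP-D3(BJ)/def2-SVP in the gas phase by 1.3 kcal/mol, from 40.3 kcal/mol to 41.6 kcal/mol. That figure alone leaves the saddle point unread.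

The bond to ask about next is C7-C3, attached to the very atom that bears the group. Here the bond orders are of Wiberg's kind, in the IAO basis and the charges are IAO charges, at B3LYP-D3(BJ)/def2-SVP. Set side by side, the two members are about the same in the share of its change in bond order that C7-C3 has made, the charge on C7 and the charge on C3, all at the transition state.

Where on the path does each saddle point stand? In the calculation, the transition state is central in both members.

What remains is the end of the step, the open chain with C3 now doubly bound to N5. The reaction energy in electronic energy between the separate, relaxed molecules of the two sides at ωB97M-V/def2-TZVP//B3LYP-D3(BJ)/def2-SVP in the gas phase for the cyclopropyl member, 0.0 kcal/mol, is lower than that for the ethyl member, 2.6 kcal/mol.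

One last check concerns the method behind the energies, taken at the level of the geometries themselves. The barrier in electronic energy above the reactant at its lowest located minimum at B3LYP-D3(BJ)/def2-SVP in the gas phase for the cyclopropyl member, 36.6 kcal/mol, is lower than that for the ethyl member, 38.4 kcal/mol.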